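Look at the two furans as drawn: `CC[c:6]1[cH:2][cH:9][cH:1]o1` has an ethyl group on C6, and `Cl[c:6]1[cH:2][cH:9][cH:1]o1` has a chlorine there. C1, the other ring carbon next to the oxygen, carries only hydrogen. The partner is the same in both reactions, `[CH2:8]=[C:3](F)C=O`, with fluorine and the aldehyde group on C3 and a bare methylene end at C8. Two bonds form, C6-C8 and C1-C3, while C2-C9 rises to a double bond and C8-C3 drops to a single bond. The changed group sits right on an atom that gains a bond. In both reactions the transition state is exo, with the aldehyde carbonyl s-cis to the C8-C3 double bond and the reacting atoms in a ring of six atoms.

From these structures the forecaster reasoned that the ethyl group would feed density into the furan and improve its match with the electron-poor partner. The forecaster expected the chloro group to pull density out of the ring, and it reasoned that chlorine lone pairs would repel the incoming methylene at the C6-C8 contact. The forecaster judged that neither group would strongly disturb the furan. The forecaster expected the ethyl member to have the lower barrier, and it guessed a figure for the gap.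

Barriers are counted from the separated molecules; unless something else is named they are given in electronic energy, in the gas phase, at ωB97M-V/def2-TZVP//B3LYP-D3(BJ)/def2-SVP. As to the order of the two members, the blind forecast that the ethyl member would have the lower barrier holds: the barrier in electronic energy above the separated molecules at ωB97M-V/def2-TZVP//B3LYP-D3(BJ)/def2-SVP in the gas phase for the ethyl member, 17.7 kcal/mol, is lower than that for the chloro member, 18.8 kcal/mol. With chlorine in place of the ethyl group on C6, the barrier in electronic energy above the separated molecules at ωB97M-V/def2-TZVP//B3LYP-D3(BJ)/def2-SVP in the gas phase of the chloro member lies 1.1 kcal/mol above that of the ethyl member. On the size of that gap, the blind forecast of 1.5 kcal/mol for the gap by which the ethyl member would lie below the other, both barriers taken in electronic energy above the separated molecules at ωB97M-V/def2-TZVP//B3LYP-D3(BJ)/def2-SVP in the gas phase, came out 0.4 kcal/mol too large, which counts as a hit.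

The group stands on C6. The bond to ask about next is C6-C8, and then its partner C1-C3. By bond order is meant the Wiberg bond order in the IAO basis, by charge the IAO charge, at B3LYP-D3(BJ)/def2-SVP. The transition state is central in both members. For these two bonds, at the transition state of the ethyl member, C6-C8 is further along than C1-C3, and at the transition state of the chloro member, C1-C3 is less advanced than C6-C8. The two members are about the same in the share of its change in bond order that C6-C8 has made, the share of its change in bond order that C1-C3 has made, the charge on C1, the charge on C8 and the charge on C3, all at the transition state. On C6 itself, the charge on C6 at the transition state of the ethyl member, 0.22 e, is more positive than that at the transition state of the chloro member, 0.18 e.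

The step ends at the bridged products `CC[C@@]12C=C[C@@H](O1)[C@@](F)(C=O)C2` and `O=C[C@]1(F)C[C@@]2(Cl)C=C[C@@H]1O2`. Across the whole step, the reaction energy in electronic energy between the separate, relaxed molecules of the two sides at ωB97M-V/def2-TZVP//B3LYP-D3(BJ)/def2-SVP in the gas phase for the chloro member, -16.5 kcal/mol, is lower than that for the ethyl member, -14.8 kcal/mol. For the method behind the geometries, the barrier in electronic energy above the separated molecules at B3LYP-D3(BJ)/def2-SVP in the gas phase for the ethyl member, 12.8 kcal/mol, and that for the chloro member, 13.7 kcal/mol, are about the same.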